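`[CuH:4]<-1(<-[CH2:1]=[CH:2]1[C@]1(C)[C@@]2(C(=O)OC1)C(=O)C=C(O2)[C@@H](CC)C)<-[C]1N(C(C)=C(N1C)C)C`

Around Cu4 stand a hydride, H4, the alkene carbons C1 and C2, and the ring carbon of a ligand, as this complex shows: `[CuH:4]<-1(<-[CH2:1]=[CH:2]1[C@]1(C)[C@@]2(C(=O)OC1)C(=O)C=C(O2)[C@@H](CC)C)<-[C]1N(C(C)=C(N1C)C)C>>[Cu:4]([CH2:1][CH2:2][C@@]1([C@]2(C(=O)C=C(O2)[C@@H](CC)C)C(OC1)=O)C)<-[C]1N(C)C(=C(C)N1C)C`. Arrows in the drawing mark ligand atoms that lend electrons to the metal, and arrows from neighbouring carbons stand for one side-on hold. In the starting complex Cu4 bears a tetramethyl imidazolylidene carbene. Of the alkene carbons, C1 is the end carbon and C2 the inner one. C2 is bonded to a quaternary ring carbon that also holds a methyl group. That carbon belongs to a spiro lactone, whose partner ring, a cyclic ketone with a ring oxygen, carries a sec-butyl group. This ring system takes no part in the drawn change. The step is the shift of a hydride from copper to the inner carbon of a bound alkene. By the drawing, C2-H4 forms, and Cu4-H4 and Cu4-C2 break. After the step, Cu4 holds the alkyl chain through C1, and the ligand carbon stays on the metal. Which alkene carbon takes H4, and did the calculation decide that? The drawing set the direction of addition, the calculation did not choose it, and the direction with Cu4 on C2 is not covered here. Was any other part of the molecule offered the hydride? No other reactive group of the molecule was tried. Which spin state do the points carry? All three points were treated as singlets. The source of both energies and geometries is the neural network potential OrbMol v2; the potential was trained to reproduce ωB97M-V/def2-TZVPD, and geometries and energies carry a correction from a small network, which learned at that level from related steps but from none that leave copper on the end carbon. The shape comes first, starting with the atoms around the metal. Cu4-H4 is 1.57 Å before the step and 1.63 Å at the saddle point, and Cu4-C2 moves from 2.01 Å before the step to 2.05 Å at the saddle. For the atom in motion, the partner on the carbon side completes the picture. At the saddle point C2-H4 stands at 1.59 Å. The alkene unit changes as well. C2-C1 goes from 1.39 Å before the step to 1.44 Å at the saddle. No bond lengths are given for the end, as too few were checked. The energies follow. Barriers count from the starting minimum, in gas-phase electronic energy. On this scale the step carries a 12.2 kcal/mol barrier. A single starting conformer lies behind the barrier. The end lies 22.5 kcal/mol below the start, giving an activation barrier of 34.7 kcal/mol for the way back. Zero-point energy is not part of the electronic energies, and a hydrogen moves in this step.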